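`O=[c:6]1[o:4][n:9][c:2](-[c:7]2ccccn2)[o:8]1`

Notes on one swap, group on C2. Both reactants hold a five-membered ring. Going round it: C6, O4, N9, C2, O8, with a carbonyl oxygen on C6 and the varied aryl group on C2, bonded through C7. The 2-pyridyl reactant is `O=[c:6]1[o:4][n:9][c:2](-[c:7]2ccccn2)[o:8]1` and the 2-methoxyphenyl reactant is `COc1cccc[c:7]1-[c:2]1[n:9][o:4][c:6](=O)[o:8]1`. In the 2-pyridyl member the ring nitrogen of the group stands right next to C7; in the 2-methoxyphenyl member the carbon bearing the methoxy group stands there. Drawn for the 2-pyridyl member, the step is `O=[c:6]1[o:4][n:9][c:2](-[c:7]2ccccn2)[o:8]1>>O=[C:6]=[O:4].c1cc[c:7]([N:9]=[C:2]=[O:8])nc1`. C7 is itself a reacting atom: C7-N9 forms and C7-C2 breaks. N9-O4 and C6-O8 break as well, and out come carbon dioxide and the aryl isocyanate. So the swap sits next to an atom that changes two bonds.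

The forecaster reasoned that C7 would migrate best when electron-rich. It expected the ortho methoxy group to feed density into C7. It also expected the oxygen lone pairs of that group to offer N9 some extra stabilization. The forecaster judged that the pyridine nitrogen would withdraw density from C7. It expected that withdrawal to outweigh any reach of the ring nitrogen's lone pair toward N9. The forecaster concluded that the 2-methoxyphenyl member would have the lower barrier, and it guessed a size for the gap.

Energies are given in electronic energy at ωB97M-V/def2-TZVP//B3LYP-D3(BJ)/def2-SVP in the gas phase, unless something else is named, and a barrier is counted from the reactant at its lowest located minimum. On the order of the pair, the blind forecast that the 2-methoxyphenyl member would have the lower barrier holds: the barrier in electronic energy above the reactant at its lowest located minimum at ωB97M-V/def2-TZVP//B3LYP-D3(BJ)/def2-SVP in the gas phase for the 2-methoxyphenyl member, 42.3 kcal/mol, is lower than that for the 2-pyridyl member, 44.8 kcal/mol. The blind forecast of 3.0 kcal/mol for the gap by which the 2-methoxyphenyl member would lie below the other, both barriers taken in electronic energy above the reactant at its lowest located minimum at ωB97M-V/def2-TZVP//B3LYP-D3(BJ)/def2-SVP in the gas phase, came out 0.5 kcal/mol too large, which counts as a hit. In the calculation, the barrier in electronic energy above the reactant at its lowest located minimum at ωB97M-V/def2-TZVP//B3LYP-D3(BJ)/def2-SVP in the gas phase of the 2-methoxyphenyl member lies 2.5 kcal/mol below that of the 2-pyridyl member. Set beside that, the barrier in electronic energy above the reactant at its lowest located minimum at B3LYP-D3(BJ)/def2-SVP in the gas phase for the 2-methoxyphenyl member, 39.2 kcal/mol, is lower than that for the 2-pyridyl member, 41.5 kcal/mol.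

Now the two transition states, bond by bond. The charges are IAO charges and the bond orders are of Wiberg's kind, in the IAO basis, at B3LYP-D3(BJ)/def2-SVP. On position along the path, the transition state is central in both members. Start with the new bond at the varied group, C7-N9. C7-N9 has covered 13% of the way to its product bond order at the transition state of the 2-pyridyl member, and C7-N9 has covered 18% of the way to its product bond order at the transition state of the 2-methoxyphenyl member. Next question: the bond that C7 gives up, C7-C2, and the ring bond N9-O4. The two members are about the same in the share of its change in bond order that C7-C2 has made, the share of its change in bond order that N9-O4 has made, the charge on C2, the charge on N9, the charge on C6 and the charge on O8, all at the transition state. At the transition state of the 2-methoxyphenyl member, C7-C2 and C7-N9 are about equally far along. For N9-O4 within each member, at the transition state of the 2-pyridyl member, N9-O4 is further along than C7-N9, and at the transition state of the 2-methoxyphenyl member, C7-N9 is less advanced than N9-O4.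

The remaining ring bond is C6-O8, and here the pair differs. The share of its change in bond order that C6-O8 has made at the transition state of the 2-methoxyphenyl member, 73%, is smaller than that at the transition state of the 2-pyridyl member, 79%. Within each member, at the transition state of the 2-pyridyl member, C7-N9 is less advanced than C6-O8, and at the transition state of the 2-methoxyphenyl member, C6-O8 is further along than C7-N9.

Charges next, at O4 and then at C7. The charge on O4 at the transition state of the 2-methoxyphenyl member, -0.33 e, is more negative than that at the transition state of the 2-pyridyl member, -0.30 e. As for where the step ends, the reaction energy in electronic energy between the separate, relaxed molecules of the two sides at ωB97M-V/def2-TZVP//B3LYP-D3(BJ)/def2-SVP in the gas phase for the 2-methoxyphenyl member, -41.4 kcal/mol, is higher than that for the 2-pyridyl member, -44.5 kcal/mol. Back to the atom that the varied group carries onto nitrogen. The charge on C7 at the transition state of the 2-pyridyl member, 0.13 e, is more positive than that at the transition state of the 2-methoxyphenyl member, -0.03 e. Does the charge on C7 go along with the barrier here?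

In this pair the lower barrier in electronic energy above the reactant at its lowest located minimum at ωB97M-V/def2-TZVP//B3LYP-D3(BJ)/def2-SVP in the gas phase goes with the more negative charge on C7 at the transition state.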